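Start with the groups on the reacting atoms, straight from the drawing: `COC(OC)[CH2:4][C:2][N:3](C)C>>COC(OC)/[CH:4]=[CH:2]\[N:3](C)C`. The step drawn here, read from left to right, is a 1,2-shift of hydrogen in a singlet carbene.

The left-hand molecule is a neutral open chain, with no ring and no formal charge anywhere. C2 is the carbene carbon: it has two neighbours, C4 and N3, and bears no hydrogen. N3 carries two methyl groups besides C2, which puts a dimethylamino group directly on the carbene carbon. C4 is the neighbouring carbon along the chain, a methylene carbon with two hydrogens, one of them named H4. Besides those two hydrogens, C4 is bonded to C2 and to an unlabelled carbon. That unlabelled carbon bears one hydrogen and two methoxy groups, which makes it an acetal carbon. The acetal carbon, its two methoxy groups and the methyl groups on N3 have no bond that changes in the drawing.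

Now the bonds, all in this one step. H4-C4 breaks and H4-C2 forms in the same step, and C4-C2 rises to a double bond. C2-N3 is drawn as a single bond on both sides. The product is an open-chain enamine, still free of rings. Its C2 now bears the former H4 and N3, its C4 bears the remaining hydrogen and the acetal carbon, and the new double bond is drawn with the acetal carbon and N3 on the same side.

In this class one molecule passes through the saddle point; level, geometries and harmonic frequencies: B3LYP-D3(BJ)/def2-SVP, gas phase; both barriers count from the reactant at its lowest located minimum. Vibrations keep half a quantum each even at absolute zero: the zero-point energy; its change on the way to the saddle point goes into the barrier. In electronic energy 31.9 kcal/mol, with zero-point energy 29.8 kcal/mol: this reaction's correction comes to -2.1 kcal/mol. Over 117 counted reactions of the class: a median of -2.0 kcal/mol, -2.6 kcal/mol to -1.6 kcal/mol for four in five. For a further reaction of the class: its electronic barrier less 2.0 kcal/mol, margin 0.6 kcal/mol: enough in at least four of five counted reactions. What the median correction gives here, 29.9 kcal/mol, misses the computed 29.8 kcal/mol by 0.1 kcal/mol: inside the margin.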